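I take the step as drawn, `COc1ccc([C:1]2=[CH:6][C:5](=O)[CH2:7]2)cc1>>COc1ccc([C:1]([CH:6]=[C:5]=O)=[CH2:7])cc1`, and go straight to its bonds. C5-C7 breaks. Every other link of the ring stays in place. C5-C6 rises to a double bond. C1-C7 rises to a double bond. C6-C1 drops to a single bond.

I read the left side once more. The reactant has a ring of four carbon atoms with a ketone in it. C5 carries the oxygen, C1 carries the aryl group with its methoxy substituent, and C7 is the ring methylene. C1 and C6 share the ring's double bond. On the right side the four-membered ring is gone. The chain runs C7, C1, C6, C5, then the oxygen, and C5 has double bonds to both of its neighbours. C7 is a methylene end on C1.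

The step drawn here, read from left to right, is an electrocyclic ring opening of a cyclobutenone to a vinylketene.

That settles the bonds, and now I have questions. How high is the barrier of this step? From which point do I count it? How far does the number move when I keep the geometries and change the level? Where does the step end in energy?

I need one convention before any energy: the level here is ωB97M-V/def2-TZVP//B3LYP-D3(BJ)/def2-SVP in the gas phase and the kind of energy electronic energy, save where another is named; a barrier is measured from the reactant at its lowest located minimum. I start there, and the calculation gives a barrier of 27.8 kcal/mol at ωB97M-V/def2-TZVP//B3LYP-D3(BJ)/def2-SVP in the gas phase, in electronic energy, above the reactant at its lowest located minimum.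

Now the starting point. This step has one molecule on its left side. The minimum at the left end of the path is a starting point of its own. I take it as the second zero and write down a barrier of 27.8 kcal/mol at ωB97M-V/def2-TZVP//B3LYP-D3(BJ)/def2-SVP in the gas phase, in electronic energy, above the minimum at the reactant end of the path.

Next comes the level of theory. I keep the same structures and change the way the energy is evaluated. With the saddle point and the minima on both sides kept as optimised at B3LYP-D3(BJ)/def2-SVP, the barrier in electronic energy above the reactant at its lowest located minimum in the gas phase comes to 25.3 kcal/mol at B3LYP-D3(BJ)/def2-SVP, 25.9 kcal/mol at B3LYP-D3(BJ)/6-31G(d), 27.4 kcal/mol at M06-2X/def2-TZVP and 27.8 kcal/mol at ωB97M-V/def2-TZVP.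

I go through the shifts one at a time, starting from the level of the geometries. In electronic energy in the gas phase, the change from B3LYP-D3(BJ)/def2-SVP to B3LYP-D3(BJ)/6-31G(d)//B3LYP-D3(BJ)/def2-SVP moves the barrier, counted from the reactant at its lowest located minimum, by 0.6 kcal/mol, which counts as about the same. In electronic energy in the gas phase, the change from B3LYP-D3(BJ)/def2-SVP to M06-2X/def2-TZVP//B3LYP-D3(BJ)/def2-SVP raises the barrier, counted from the reactant at its lowest located minimum, by 2.1 kcal/mol.

Last, I ask where the step leads. The step has a reaction energy of 3.1 kcal/mol at B3LYP-D3(BJ)/def2-SVP in the gas phase, in electronic energy, between the minima at the two ends of the path. It also has a reaction energy of 3.6 kcal/mol at ωB97M-V/def2-TZVP//B3LYP-D3(BJ)/def2-SVP in the gas phase, in electronic energy, between the minima at the two ends of the path.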